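`C[C:3](C)=[O+:9][O-:7].Clc1ccccc1CC[SH:8]`

Question: which bonds of this step are new on the product side, which are gone, and what does the calculation give for its reaction energy?

Two methyl groups sit on C3 of the carbonyl oxide `C[C:3](C)=[O+:9][O-:7]`, and S8 of the thiol `Clc1ccccc1CC[SH:8]` bears H8 and a two-carbon chain that ends on a benzene ring with a chlorine on the neighbouring ring carbon. The product side is `C[C:3](C)([O:9][OH:7])[S:8]CCc1ccccc1Cl`. The step drawn here, read from left to right, is an addition of the S-H bond of a single thiol molecule across a carbonyl oxide, computed in the gas phase.

The left side holds two separate molecules and the right side one. In the carbonyl oxide, C3 is double-bonded to O9, O9 bears a formal positive charge, and the terminal oxygen O7 bears a formal negative charge. On the product side two bonds are new: C3-S8, between the central carbon of the carbonyl oxide and the sulfur of the thiol, and O7-H8, between the terminal oxygen and the hydrogen that the thiol carried. One bond is gone: S8-H8. C3-O9 drops to a single bond, and both formal charges are gone, with O9 and O7 neutral as drawn. The product is a hydroperoxide, with O7 and H8 as the end of its hydroperoxide group, and that group and the sulfur S8 stand on the same carbon, C3. S8 is now a sulfide sulfur, bonded to two carbons and carrying no hydrogen.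

Energies, geometries and harmonic frequencies alike come from B3LYP-D3(BJ)/def2-SVP, gas phase; in this class two molecules become one; each reaction energy is the difference between the separate, relaxed molecules of the two sides: what the product side has, less what the reactant side has; for the free energies every species is an ideal gas at 1 atm and 298.15 K; the entropy term is minus the temperature times the change of entropy, product side less reactant side, a plus sign for entropy lost. The correction of this step is +17.7 kcal/mol: its reaction energy is -42.6 kcal/mol in electronic energy and -24.9 kcal/mol in free energy. The entropy term alone comes to +13.8 kcal/mol: the product is one molecule where two moved and turned freely, and that motion is now vibration; what is left of the correction, +3.9 kcal/mol, is zero-point energy and thermal enthalpy. For the 30,148 computed steps of whatever class in which two molecules become one, the largest with 28 non-hydrogen atoms, the middle one of the corrections is +18.1 kcal/mol; four in five stay between +16.0 kcal/mol and +19.8 kcal/mol; for a step whose class is not counted, that gives the rule by the count of molecules: electronic reaction energy plus 18.1 kcal/mol, margin 2.1 kcal/mol. The margin is too narrow for some kinds of joining, though, whose correction is only about 15 kcal/mol. Counting this class alone, 92 steps give a median correction of +17.8 kcal/mol, four in five between +17.0 kcal/mol and +19.1 kcal/mol; this step's own correction lies inside that range. The class's rule gives a further step's reaction energy in free energy as its electronic reaction energy plus 17.8 kcal/mol, and its margin is 1.3 kcal/mol (how far that range reaches from its median: at least four in five of the counted steps stay within that margin); the two margins come from how far the corrections scatter; the error of the level itself is in neither. The rule by the count of molecules, worked on this step, gives -24.5 kcal/mol where the calculation has -24.9 kcal/mol: 0.4 kcal/mol apart, inside that rule's margin of 2.1 kcal/mol. With the class known, -42.6 kcal/mol plus 17.8 kcal/mol comes to -24.8 kcal/mol, which leaves 0.1 kcal/mol to the computed -24.9 kcal/mol, inside the class's margin of 1.3 kcal/mol; the nearer estimate is the class's.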